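Student: How close can one get to the barrier and the transition state of this ring closure from the drawings alone?

Let us take one case and go through it. A forecaster was given the two drawn molecules, the product, the list of bonds that change, and the shape asked about, endo and s-cis. It saw no energy, no length and no bond order from any calculation.

Here is what the drawings hold: partner A is `[CH2:9]=[CH:5]/[CH:1]=[CH:7]/Cl`, which bears C1, C5, C7 and C9, and partner B is `[CH2:6]=[C:2](C)C(C)=O`, which bears C2 and C6. The whole step is `Cl/[CH:7]=[CH:1]/[CH:5]=[CH2:9].CC(=O)[C:2](C)=[CH2:6]>>CC(=O)[C@:2]1(C)[C@H:7](Cl)[CH:1]=[CH:5][CH2:9][CH2:6]1`. In the chain of partner A the chlorine stands on C7, and the chain runs through C1 and C5 to the methylene end C9. In partner B, C2 carries a methyl group and the acetyl group, and C6 is a methylene end. Two bonds form, C9-C6 and C7-C2, and the product `CC(=O)[C@@:2]1(C)[CH2:6][CH2:9][CH:5]=[CH:1][C@H:7]1Cl` holds a ring of six atoms. C5-C1 rises to a double bond, while C9-C5, C1-C7 and C6-C2 each drops to a single bond.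

Now the reasoning from these drawings. The forecaster reasoned that the two new bonds should be unequal at the transition state. It expected C7-C2 to be the long one, because that bond would join the chlorine-bearing end to a carbon that already carries a methyl and a ketone group. The forecaster thought that the electronic push from the chain would be weakest at that end. C9-C6 should be the shorter one, in the forecaster's view, because it would join two methylene ends. The forecaster argued that C9 would carry the larger coefficient of the filled frontier orbital, and that C6 would be the end most depleted by the ketone. For the barrier, the forecaster judged the chlorine-bearing chain to be only mildly activated. It thought that the ketone would help partner B and that the methyl group on C2 would hamper it. The forecaster assumed that hybrid functionals in the gas phase would give such pairings a typical range of barriers, and it guessed a value inside that range. The forecaster concluded that the transition state should be early, because the new bonds would still be long against their final lengths and the chain would be only slightly distorted.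

Then the optimised saddle point, beginning with its geometry. The reacting atoms form a ring of six atoms there, and the methylene ends show C9-C6 measuring 2.01 Å at the transition state. On this contact, the forecast of 2.15 Å for C9-C6 is 0.14 Å longer than the calculated value and counts as a hit. At the substituted end the structure has C7-C2 measuring 2.66 Å. The forecast of 2.45 Å for C7-C2 is 0.21 Å shorter than the calculated value.

How far have the bonds come at that point? A word on terms is needed here: by bond order is meant the Wiberg bond order in the IAO basis, by charge the IAO charge, at B3LYP-D3(BJ)/def2-SVP. Counted that way, C9-C6 has covered 49% of the way to its product bond order at the transition state, and C7-C2 has covered 18% of the way to its product bond order. In addition, on average the two forming bonds stand at 34% of their change in bond order. Regarding the position of the saddle point along the path, the blind forecast that the transition state would be early holds: this is an early transition state.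

How high is the climb? The convention comes before any energy: barriers are counted from the separated molecules; unless something else is named they are given in electronic energy, in the gas phase, at PBE0-D3(BJ)/def2-SVP//B3LYP-D3(BJ)/def2-SVP. The choice of functional matters for this number: keeping the structures of the saddle point and of the minima on both sides as B3LYP-D3(BJ)/def2-SVP gave them, the barrier in electronic energy above the separated molecules in the gas phase is 8.8 kcal/mol at B3LYP-D3(BJ)/def2-SVP, 21.9 kcal/mol at B3LYP/6-31G(d), 13.2 kcal/mol at M06-2X/6-31G(d), 13.2 kcal/mol at ωB97X-D/def2-SVP and 7.2 kcal/mol at PBE0-D3(BJ)/def2-SVP. For the height itself, the blind forecast of 19.0 kcal/mol for the barrier in electronic energy above the separated molecules at PBE0-D3(BJ)/def2-SVP//B3LYP-D3(BJ)/def2-SVP in the gas phase lies 11.8 kcal/mol over the calculated value.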